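Take this reaction and look at what sits on its reacting atoms: `N#C[C:7]#[N+:8][O-:5].O=C1C=CC(=O)[CH:9]=[C:2]1F>>N#C[C:7]1=[N:8][O:5][C@:2]2(F)C(=O)C=CC(=O)[C@H:9]12`. The step drawn here, read from left to right, is a 1,3-dipolar cycloaddition of a nitrile oxide to an alkene.

What do you find on the nitrile oxide `N#C[C:7]#[N+:8][O-:5]`? C7 carries a cyano group and a triple bond to N8, and N8, with its formal positive charge, is bonded to O5, with its formal negative charge. And on the alkene side? `O=C1C=CC(=O)[C:2](F)=[CH:9]1` is a benzoquinone with one fluorine: C2 bears that fluorine and is bonded to a carbonyl carbon, while C9 bears a hydrogen and is bonded to the second carbonyl carbon, and a double bond joins C2 to C9. Which bonds change? Two bonds form: C7-C9 joins the carbon with the cyano group to the carbon with the hydrogen, and O5-C2 joins the oxygen to the carbon with the fluorine. C9-C2 drops to a single bond, and C7-N8 goes from triple to double as drawn. What do you see in `N#C[C:7]1=[N:8][O:5][C@:2]2(F)C(=O)C=CC(=O)[C@H:9]12`? It carries no formal charges, and C2 and C9 are both drawn as stereocentres.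

The geometries are those optimised in the gas phase, and a solvent model enters by single-point energies on them; the level is B3LYP-D3(BJ)/def2-SVP throughout, and the kind of energy is electronic; the zero of every barrier is the separated molecules. The barrier of this step is 10.1 kcal/mol in the gas phase, 10.3 kcal/mol in a conductor-like polarizable continuum model of toluene; the shift with the change of medium is +0.2 kcal/mol. Taking the 1,540 counted steps of the class together, the same change of medium shifts the barrier by +0.9 kcal/mol in the median, and by +0.5 kcal/mol to +1.5 kcal/mol in eight of ten; this step belongs to those counted and lies below that span. If a further step of this class is in question, its barrier in the gas phase plus 0.9 kcal/mol stands for the one in the conductor-like model of toluene, in most cases within 0.6 kcal/mol (so far does the span reach from its median); the margin speaks of the shift alone and leaves open whether the continuum model is right; at 0.6 kcal/mol the margin is over half of the median's 0.9 kcal/mol: the rule says which way the barrier shifts rather than how far. On the present step 10.1 kcal/mol plus 0.9 kcal/mol comes out at 11.0 kcal/mol, beside 10.3 kcal/mol computed in the conductor-like model of toluene, and that leaves 0.7 kcal/mol, outside the margin; had nothing been added, only 0.2 kcal/mol would lie between the two: this step is served better without the rule.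

How often such an estimate holds was counted on some computed cases of the class; for further cases it may hold less often.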